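The bonds to be made can be read off the drawn reaction: `C=C/[CH:8]=[N+:5](/C)[O-:1].FC(F)(F)C[C:4]#[CH:9]>>C=C[C@@H:8]1[N:5](C)[O:1][CH:9]=[C:4]1CC(F)(F)F`. C8-C4 forms and O1-C9 forms, and each of these new bonds joins one molecule to the other. No bond on the drawing breaks outright. C8-N5 drops to a single bond, and C4-C9, drawn triple on the left, stands double on the right. On the left, N5 carries the positive formal charge and O1 the negative one, and on the right both atoms are neutral.

The groups stay where they are. C8 keeps its vinyl group and N5 its methyl group. C9 keeps its hydrogen, and C4 keeps a methylene that carries the trifluoromethyl group. On the right, a five-membered ring runs through C8, N5, O1, C9 and C4.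

The step drawn here, read from left to right, is a 1,3-dipolar cycloaddition of a nitrone to an alkyne.

Where do the structures come from? The saddle point and the minima on both sides were optimised at B3LYP-D3(BJ)/def2-SVP. At the saddle point the reacting atoms form a ring of five atoms. Every other level named below is a single point on those geometries.

Two questions remain open. How high is the barrier, and by how much does its number differ from level to level? And what reaction energy does each level give? What follows is electronic energy at B3LYP-D3(BJ)/def2-SVP in the gas phase wherever nothing else is named, with each barrier counted from the separated molecules.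

What does the single point at PBE0-D3(BJ)/def2-TZVP do to the barrier? With B3LYP-D3(BJ)/def2-SVP as the reference, PBE0-D3(BJ)/def2-TZVP//B3LYP-D3(BJ)/def2-SVP gives a barrier, counted from the separated molecules, that is 3.8 kcal/mol higher, in electronic energy in the gas phase.

Which way does the number shift at ωB97M-V/def2-TZVP, and by how much? With B3LYP-D3(BJ)/def2-SVP as the reference, ωB97M-V/def2-TZVP//B3LYP-D3(BJ)/def2-SVP gives a barrier, counted from the separated molecules, that is 4.6 kcal/mol higher, in electronic energy in the gas phase.

And at ωB97X-D/6-311+G(d,p), the last of the three single points? With B3LYP-D3(BJ)/def2-SVP as the reference, ωB97X-D/6-311+G(d,p)//B3LYP-D3(BJ)/def2-SVP gives a barrier, counted from the separated molecules, that is 5.8 kcal/mol higher, in electronic energy in the gas phase.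

What are the barriers themselves, in the same order of levels, with the geometry's own level at the head? The barrier in electronic energy above the separated molecules in the gas phase, always with the saddle point and the minima on both sides as optimised at B3LYP-D3(BJ)/def2-SVP, comes to 8.2 kcal/mol at B3LYP-D3(BJ)/def2-SVP, 12.0 kcal/mol at PBE0-D3(BJ)/def2-TZVP, 12.8 kcal/mol at ωB97M-V/def2-TZVP and 14.0 kcal/mol at ωB97X-D/6-311+G(d,p).

The remaining question concerns the two ends of the step, the separate molecules on the left and the ring on the right. The calculation gives a reaction energy of -45.6 kcal/mol between the separate, relaxed molecules of the two sides, in electronic energy at B3LYP-D3(BJ)/def2-SVP in the gas phase. The single points begin with a reaction energy of -46.4 kcal/mol between the separate, relaxed molecules of the two sides, in electronic energy at PBE0-D3(BJ)/def2-TZVP//B3LYP-D3(BJ)/def2-SVP in the gas phase. Next stands a reaction energy of -47.3 kcal/mol between the separate, relaxed molecules of the two sides, in electronic energy at ωB97M-V/def2-TZVP//B3LYP-D3(BJ)/def2-SVP in the gas phase. The remaining single point has a reaction energy of -45.6 kcal/mol between the separate, relaxed molecules of the two sides, in electronic energy at ωB97X-D/6-311+G(d,p)//B3LYP-D3(BJ)/def2-SVP in the gas phase.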